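Two bonds to make in `C[C:1]#[N+:9][S-:2].C/[N:6]=[CH:8]/CC(F)(F)F>>C[C:1]1=[N:9][S:2][C@@H:8](CC(F)(F)F)[N:6]1C`: C1-N6 and S2-C8. None of the drawn bonds breaks outright. In the drawing, C1-N9 is triple on the left and double on the right. N6-C8 drops to a single bond.

The step drawn here, read from left to right, is a 1,3-dipolar cycloaddition of a nitrile sulfide to an imine.

Partner A is `C[C:1]#[N+:9][S-:2]`, which bears C1, S2 and N9, and partner B is `C/[N:6]=[CH:8]/CC(F)(F)F`, which bears N6 and C8. Now I read the substituents. A methyl group sits on C1. Another methyl group sits on N6. C8 carries one hydrogen and a methylene that leads to the trifluoromethyl group. In partner A, N9 stands between C1 and S2 and takes no new bond. C1 and S2 are the two ends that get one each. On partner B, those new bonds land on N6 and C8. The product is `CC1=NS[C@@H](CC(F)(F)F)N1C`, a five-membered ring.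

That settles the connections. What stays open? Which way do electrons go? How far has each new bond come at the transition state? Where does that point lie on the path? How high is the barrier?

I start with the electrons. Which pairing of filled and empty orbitals has the narrower gap? The gap from the HOMO of partner B to the LUMO of partner A at B3LYP-D3(BJ)/def2-SVP, 7.0 eV, is larger than the gap from the HOMO of partner A to the LUMO of partner B at B3LYP-D3(BJ)/def2-SVP, 5.3 eV. Before I look at the charge, I fix the terms: by bond order is meant the Wiberg bond order in the IAO basis, by charge the IAO charge, at B3LYP-D3(BJ)/def2-SVP. Which way does charge move on the way to the saddle point? Partner A has taken up 0.04 e of charge at the transition state, and partner B has given up 0.04 e of charge at the transition state.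

Now the geometry. How long are the new bonds at the saddle point? The optimised structure has C1-N6 at 2.06 Å and S2-C8 at 2.85 Å at the transition state. For scale, the finished ring has C1-N6 at 1.40 Å at the product end of the path and S2-C8 at 1.86 Å.

Next, the bond orders. The bond order of C1-N6 at the transition state, 0.30, is larger than that of S2-C8, 0.19. C1-N6 has covered 27% of the way to its product bond order at the transition state, and S2-C8 has covered 19% of the way to its product bond order. What about the two multiple bonds of the partners? The same structure has C1-N9 with a bond order of 2.22 and N6-C8 with a bond order of 1.72. I take the two new bonds as a pair now. On average the two forming bonds stand at 23% of their change in bond order, with a synchronicity of 0.84 at the transition state. Where does that put the saddle point? This is an early transition state.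

Only now do I turn to energy. Barriers are counted from the complex of the two partners; unless something else is named they are given in electronic energy, in the gas phase, at ωB97M-V/def2-TZVP//B3LYP-D3(BJ)/def2-SVP. The step faces an 11.8 kcal/mol barrier in electronic energy above the complex of the two partners at ωB97M-V/def2-TZVP//B3LYP-D3(BJ)/def2-SVP in the gas phase. Where does the step end? The path closes with a reaction energy of -37.1 kcal/mol in electronic energy between the minima at the two ends of the path at ωB97M-V/def2-TZVP//B3LYP-D3(BJ)/def2-SVP in the gas phase.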